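`Clc1co[c:7]([N:3]=[N+:4]=[N-:5])[n:6]1`

Let's start with what you can read off the drawing. C7 carries the azido chain and sits in the ring between the oxygen and N6. N6, the ring nitrogen, has C7 on one side and, on the other, the carbon that bears the chlorine. The chain runs N3, N4, N5, with N3 on C7, a formal plus charge on N4 and a formal minus charge on N5. Here is the step as drawn: `Clc1co[c:7]([N:3]=[N+:4]=[N-:5])[n:6]1>>Clc1co[c:7]2[n:3][n:4][n:5][n:6]12`.

The step drawn here, read from left to right, is an azide-tetrazole ring closure.

On the left you have one five-membered ring, holding one oxygen and one nitrogen. On the right you have two five-membered rings sharing one bond. What must happen between the two? N5 and N6 are unconnected on the left and connected on the right, so N6-N5 forms. That is the one new bond, and it closes the second ring. The chlorine stays on its carbon, and the oxygen stays in the old ring. The bond orders are of Wiberg's kind, in the IAO basis. By those computed bond orders, three further bonds belong to the change: C7-N3, N4-N5 and C7-N6.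

The drawing leaves you with some open questions. Where on the path does the transition state lie? How high is the barrier? Is there a stop on the way? And at what point is the new bond half changed?

You need one convention for the heights to come: what follows is electronic energy at B3LYP-D3(BJ)/def2-SVP in the gas phase wherever nothing else is named, with each barrier counted from the minimum at the reactant end of the path.

Now walk along the path. Keep your eye on the gap between N5 and N6, the two atoms of the new bond. 5% into the stretch of the path in which the bonds change, the electronic energy at B3LYP-D3(BJ)/def2-SVP in the gas phase stands at 22.0 kcal/mol above the minimum at the reactant end of the path; N6-N5 is 2.35 Å long (bond order 0.11).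

Move on to the top of the barrier. Where is it? The transition state lies at 57% of the stretch of the path in which the bonds change, and judged by how far the bond changes have come, the transition state is central. How high is it, then? The calculation gives a 31.7 kcal/mol barrier in electronic energy above the minimum at the reactant end of the path at B3LYP-D3(BJ)/def2-SVP in the gas phase. Beside it stands a 29.1 kcal/mol barrier in electronic energy above the minimum at the reactant end of the path at ωB97M-V/def2-TZVP//B3LYP-D3(BJ)/def2-SVP in the gas phase.

And the new bond, where does it stand in its change? N6-N5 is half changed at 59% of the stretch of the path in which the bonds change. Is there a stop anywhere along the way? The path runs in one stage.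

Now look once again at the same pair of atoms, this time on the far side of the transition state.

74% into the stretch of the path in which the bonds change, the electronic energy at B3LYP-D3(BJ)/def2-SVP in the gas phase stands at 29.9 kcal/mol above the minimum at the reactant end of the path; N6-N5 is 1.66 Å long (bond order 0.81). At 74% of that stretch the path is not yet at its end: the energy there lies 10.5 kcal/mol above the minimum at the product end of the path. The calculation finds a 19.4 kcal/mol reaction energy in electronic energy between the minima at the two ends of the path at B3LYP-D3(BJ)/def2-SVP in the gas phase.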